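The 4-cyanophenyl member: `N#Cc1ccc([C@H]2C[C@@H:9]3[CH:5]=[CH:1][C@H:4]2[C:8](=O)[O:2]3)cc1>>O=[C:8]=[O:2].N#Cc1ccc([C@H]2C[CH:9]=[CH:5][CH:1]=[CH:4]2)cc1`. The 2-pyridyl member: `O=[C:8]1[C@H:4]2[C@@H](c3ccccn3)C[C@H:9]([CH:5]=[CH:1]2)[O:2]1>>O=[C:8]=[O:2].c1ccc([C@H]2C[CH:9]=[CH:5][CH:1]=[CH:4]2)nc1`. Taken from left to right as drawn, each of the two reactions is a retro-Diels-Alder loss of carbon dioxide from the bicyclic adduct of a 2-pyrone and an alkene.

Both reactions share one frame. On each left-hand side stands a single bicyclic lactone, with bridgehead carbons C4 and C9 joined by three bridges of two atoms each. The first bridge is the pair C1 and C5, linked by a double bond. The second is the lactone unit, with the carbonyl carbon C8 bound to C4 and the ring oxygen O2 bound to C9. The third is a pair of saturated carbons: a methine bound to C4 and a methylene bound to C9.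

Each right-hand side holds two molecules. One is carbon dioxide, built from C8, O2 and the carbonyl oxygen. The other is a cyclohexadiene with a six-membered carbon ring. Two bonds break: C4-C8 and C9-O2. O2-C8 rises to a double bond. C4-C1 and C5-C9 each rise to a double bond, and C1-C5 drops to a single bond.

The one changed group hangs on the methine carbon: a 4-cyanophenyl ring in the 4-cyanophenyl member, a 2-pyridyl ring in the 2-pyridyl member. On both sides of each reaction, that carbon is bonded to C4 and lies two bonds from C9 through the methylene. The group therefore sits next to an atom whose bonds change. In the 4-cyanophenyl member, the cyano group stands para to the attachment carbon of a benzene ring. In the 2-pyridyl member, the ring nitrogen stands directly beside the attachment carbon.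

The reaction energies compared are electronic ones, from the single level B3LYP-D3(BJ)/def2-SVP; the four numbers rest on the structures optimised in the gas phase; lower means more negative or less positive, and a lower member is named only where the two differ by more than 1.0 kcal/mol; right-hand side less left-hand side, taken between the separate, relaxed molecules of the two sides: that is either member's reaction energy.

The 4-cyanophenyl member has a reaction energy of -3.8 kcal/mol in the gas phase, the 2-pyridyl member one of -3.0 kcal/mol; neither is named as the lower, since 0.8 kcal/mol is too close to call.

In a conductor-like polarizable continuum model of acetonitrile, 0.2 kcal/mol is computed as the reaction energy of the 4-cyanophenyl member, 1.6 kcal/mol as that of the 2-pyridyl member; the two differ by 1.4 kcal/mol, with the 4-cyanophenyl member the lower.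

Run the 2-pyridyl member's reaction forwards and the 4-cyanophenyl member's backwards, on paper: the energy of that exchange is the 2-pyridyl member's reaction energy less the 4-cyanophenyl member's.

Putting the conductor-like model of acetonitrile in place of the gas phase shifts the 4-cyanophenyl member's reaction energy by +4.0 kcal/mol and the 2-pyridyl member's by +4.6 kcal/mol: the difference goes from +0.8 kcal/mol to +1.4 kcal/mol, a change of 0.6 kcal/mol.

From 109 reactions of this class 107 pairs were formed and counted: signs aside, the median is 3.6 kcal/mol for a reaction energy's shift and 0.5 kcal/mol for a difference's change, and 0.9 kcal/mol bounds the change in eight pairs out of ten; ranking is possible in the gas phase for 50 pairs: in the conductor-like model of acetonitrile the ranking comes out the same in 41, opposite in none, too close to call in 9; the pairs counted for the class include this pair.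

If a further pair from the class is to be judged, the difference in the gas phase serves as the estimate in the conductor-like model of acetonitrile, to within 0.9 kcal/mol eight times out of ten; the ranking is kept in 41 of 50 ranked pairs; single reaction energies are shifted at least twice as much, 3.6 kcal/mol against 0.5 kcal/mol in the median; the counts compare one setting with the other and give no verdict on the continuum model.

Carried over unchanged, this pair's difference would be off by 0.6 kcal/mol, within the 0.9 kcal/mol allowed; in the gas phase no lower member can be named, while in the conductor-like model of acetonitrile the 4-cyanophenyl member lies lower.

How often such an estimate holds was counted on some computed cases of the class; for further cases it may hold less often.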